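Start at the reactant end of the path, with every bond still as drawn in `C[NH:6][NH:5][CH2:4][C:8](C)(C)C`. One molecule goes in, with no added reagent, and two come out: `C[NH:6][NH:5][CH2:4][C:8](C)(C)C>>C/[N:6]=[NH+:5]\[CH2-:4].C[CH:8](C)C`.

Read the left-hand side along the chain. N6 carries a methyl group and H6, and it is joined to N5. N5 carries a hydrogen of its own and is joined to C4, a methylene carbon. C4 is joined to C8, and C8 carries three methyl groups.

Now the right-hand side. In `C[CH:8](C)C`, C8 has its three methyl groups and the former H6 in place of C4. In `[CH2-:4]/[NH+:5]=[N:6]\C`, the methyl group is still on N6, N5 keeps its hydrogen and has a formal plus charge, and C4 has a formal minus charge.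

Anyone reading this scheme can count the work to be done. Two bonds break, C8-C4 and N6-H6. One bond forms, C8-H6. N5-N6 rises to a double bond. H6 has to travel from N6 to C8, and the reacting atoms C8, C4, N5, N6 and H6 make a ring of five atoms at the transition state.

Two conventions go with the numbers from here on. The bond orders are of Wiberg's kind, in the IAO basis. For the numbers themselves, energies are given in electronic energy at B3LYP-D3(BJ)/def2-SVP in the gas phase, unless something else is named, and a barrier is counted from the minimum at the reactant end of the path.

Take C8 and H6, the two atoms that must end up bonded, and keep C8-C4 and N6-H6 in view. 26% into the stretch of the path in which the bonds change, the electronic energy at B3LYP-D3(BJ)/def2-SVP in the gas phase stands at 52.4 kcal/mol above the minimum at the reactant end of the path; C8-H6 is 2.05 Å long (bond order 0.04), C8-C4 is 2.21 Å long (0.72), N6-H6 is 1.03 Å long (0.87).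

Where does the transition state lie? The transition state comes at 78% of the stretch of the path in which the bonds change. How far have the bond changes come there? Judged by how far the bond changes have come at the transition state, 46% on average (under 40% early, over 60% late), the transition state is central; the per cent of the stretch says where it lies on the way, which is another measure. Along the path the bonds change in one stage.

How high is the barrier? The calculation finds a barrier in electronic energy above the minimum at the reactant end of the path at B3LYP-D3(BJ)/def2-SVP in the gas phase that comes to 73.7 kcal/mol. Beside it stands a barrier in electronic energy above the minimum at the reactant end of the path at ωB97M-V/def2-TZVP//B3LYP-D3(BJ)/def2-SVP in the gas phase that comes to 82.4 kcal/mol.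

Turn once more to C8, H6 and N6. 99% into the stretch of the path in which the bonds change, the electronic energy at B3LYP-D3(BJ)/def2-SVP in the gas phase stands at 52.2 kcal/mol above the minimum at the reactant end of the path; C8-H6 is 1.09 Å long (bond order 0.86), C8-C4 is 2.80 Å long (0.03), N6-H6 is 1.74 Å long (0.07). The point at 99% of that stretch is not the path's end: its energy stands 28.3 kcal/mol above the minimum at the product end of the path. For the whole step the calculation has a reaction energy in electronic energy between the minima at the two ends of the path at B3LYP-D3(BJ)/def2-SVP in the gas phase that comes to 23.9 kcal/mol.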